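How high is the barrier of this step, when one saddle point seems to carry several numbers?

Let us begin with the drawing and leave the numbers for later: `C[C:2]1=[CH:3][CH:8]=[CH:9]C1.FC(F)[CH:1]=[O:6]>>C[C@:2]12C[C@H:9]([CH:8]=[CH:3]1)[O:6][C@H:1]2C(F)F`. On the left stands a five-membered ring with two double bonds, C2=C3 and C8=C9. A methyl group sits on C2, and the remaining ring carbon is a methylene that links C2 to C9. The partner is an aldehyde: C1 carries the oxygen O6, one hydrogen and a difluoromethyl group. So the methyl group sits on one reacting carbon of the ring, and the difluoromethyl group sits on the carbonyl carbon. C9 carries only its hydrogen.

Now compare the two sides of the drawing. Two bonds form, C2-C1 and C9-O6. C3-C8 rises to a double bond, while C2-C3 and C8-C9 each drop to a single bond, and C1-O6 drops to a single bond too.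

The step drawn here, read from left to right, is a hetero-Diels-Alder reaction of a diene with a heterodienophile.

The path in question is the exo one, and at its transition state the reacting atoms form a ring of six atoms.

Before any number, consider a blind forecast made from the structures alone. The forecaster reasoned that the ring locks the diene in its reactive arrangement. The forecaster argued that a carbonyl pi bond is stronger than an alkene pi bond, and it reasoned that the new carbon-oxygen bond would repay that cost only in part. The reaction should run clearly but not dramatically downhill, and it should release less than an all-carbon partner would with the same diene. The new bridgehead at C2 was thought to trim the energy released a little.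

Now for the convention: the level is ωB97M-V/def2-TZVP//B3LYP-D3(BJ)/def2-SVP in the gas phase, the energies are given in electronic energy and a barrier is counted from the separated molecules, unless something else is named. The saddle point then stands at a barrier of 16.2 kcal/mol above the separated molecules, in electronic energy at ωB97M-V/def2-TZVP//B3LYP-D3(BJ)/def2-SVP in the gas phase.

The blind forecast of 19.0 kcal/mol for the barrier in electronic energy above the separated molecules at ωB97M-V/def2-TZVP//B3LYP-D3(BJ)/def2-SVP in the gas phase came out 2.8 kcal/mol too high.

Next, keep the geometries as they are and vary only the level of theory. Side by side, on the geometries optimised at B3LYP-D3(BJ)/def2-SVP, the saddle point's and those of the minima on both sides, the barrier in electronic energy above the separated molecules in the gas phase comes to 10.3 kcal/mol at B3LYP-D3(BJ)/def2-SVP, 17.5 kcal/mol at B3LYP/6-31G(d), 16.3 kcal/mol at M06-2X/def2-TZVP, 7.7 kcal/mol at PBE0-D3(BJ)/def2-SVP and 16.2 kcal/mol at ωB97M-V/def2-TZVP.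

A useful reference for these values is the level that supplied the geometries. In electronic energy in the gas phase, the change from B3LYP-D3(BJ)/def2-SVP to B3LYP/6-31G(d)//B3LYP-D3(BJ)/def2-SVP raises the barrier, counted from the separated molecules, by 7.2 kcal/mol. In electronic energy in the gas phase, the change from B3LYP-D3(BJ)/def2-SVP to M06-2X/def2-TZVP//B3LYP-D3(BJ)/def2-SVP raises the barrier, counted from the separated molecules, by 6.0 kcal/mol. For the remaining level, in electronic energy in the gas phase, the change from B3LYP-D3(BJ)/def2-SVP to PBE0-D3(BJ)/def2-SVP//B3LYP-D3(BJ)/def2-SVP lowers the barrier, counted from the separated molecules, by 2.6 kcal/mol.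

That leaves the question of where the step leads. The path ends with a -13.7 kcal/mol reaction energy between the minima at the two ends of the path, in electronic energy at ωB97M-V/def2-TZVP//B3LYP-D3(BJ)/def2-SVP in the gas phase. The geometry's level gives a -9.1 kcal/mol reaction energy between the minima at the two ends of the path, in electronic energy at B3LYP-D3(BJ)/def2-SVP in the gas phase. The separated molecules show a -18.1 kcal/mol reaction energy between the separate, relaxed molecules of the two sides, in electronic energy at ωB97M-V/def2-TZVP//B3LYP-D3(BJ)/def2-SVP in the gas phase.

The blind forecast of -17.0 kcal/mol for the reaction energy in electronic energy between the separate, relaxed molecules of the two sides at ωB97M-V/def2-TZVP//B3LYP-D3(BJ)/def2-SVP in the gas phase came out 1.1 kcal/mol too high, which counts as a hit.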